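Here is the problem as it is set. Take the reaction `C[C:5](N)=[O:2].O[C:1]#[CH:7]>>C[C@@:5]1(N)[O:2][C:1](O)=[CH:7]1`, in which the amide `CC(N)=O` and the alkyne `C#CO` give one molecule, `C[C@]1(N)C=C(O)O1`. How high is the barrier, and which of the two new bonds is further along at the transition state? On the convention of the answer: barriers are counted from the separate reactants, each as the data set optimised it on its own; unless something else is named they are given in electronic energy, in the gas phase, at B3LYP-D3/TZVP. The energies are the RGD1 data set's own, at B3LYP-D3/TZVP; the set assigned the saddle point to this reaction with a trained classifier and reports no path followed from it at a DFT level; bond orders and charges are ours, at B3LYP-D3(BJ)/def2-SVP on the data set's geometries.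

Begin with what you can read off the drawings. In the amide, C5 carries a methyl group, an amino group and a double bond to O2. In the alkyne, C1 carries a hydroxyl group and a triple bond to C7, and C7 carries a hydrogen. In the product these four atoms make up a ring. Which bonds does that take? C5-C7 forms and O2-C1 forms. The bond C5-O2 drops to a single bond. The triple bond of the alkyne is drawn as a double bond in the product. The reacting atoms at the saddle point therefore form a ring of four atoms.

What would you say about the two new bonds with the structures alone in hand? The forecaster reasoned that the hydroxyl group pushes electron density onto C7. It thought that C5 would be the electrophilic end of the carbonyl group. The forecaster concluded that the carbon-carbon contact should be the tighter of the two, and that the oxygen-carbon contact should be noticeably longer.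

Now look at the geometry of the saddle point, which shows lengths of 2.45 Å for C5-C7 and 1.70 Å for O2-C1 at the transition state. On the carbon-carbon distance, the forecast of 1.98 Å for C5-C7 came out 0.47 Å too short. On the oxygen-carbon distance, the forecast of 2.32 Å for O2-C1 came out 0.62 Å too long.

Do the bond orders tell you how far each bond has come? A word on definitions is needed here: bond orders are Wiberg bond orders in the IAO basis and charges are IAO charges, at B3LYP-D3(BJ)/def2-SVP on the data set's geometries. On the comparison, the bond order of O2-C1 at the transition state, 0.51, is larger than that of C5-C7, 0.13. As shares of the whole change, C5-C7 stands at 14% of its change in bond order at the transition state, and O2-C1 stands at 48% of its change in bond order. Where does the charge sit in the alkyne? The calculation gives a charge of -0.59 e on C7 and a charge of 0.26 e on C1.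

Next, how high is the saddle point? The forecaster argued that the amino group would blunt the carbonyl carbon. It reasoned that a strong pi bond would have to be given up, and that the linear alkyne would have to bend into a small ring. The forecaster expected the match between the hydroxyl-bearing alkyne and the polar carbonyl group to bring the cost below that of unpolarised cases.

For this case the calculation gives a barrier of 44.0 kcal/mol in electronic energy at B3LYP-D3/TZVP in the gas phase (above the separate reactants, each as the data set optimised it on its own). Set beside that number, the blind forecast of 37.0 kcal/mol for the barrier in electronic energy at B3LYP-D3/TZVP in the gas phase (above the separate reactants, each as the data set optimised it on its own) came out 7.0 kcal/mol too low.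

And what of the product side? The calculation gives a reaction energy of -12.0 kcal/mol in electronic energy at B3LYP-D3/TZVP in the gas phase (between the molecules of the two sides, each as the data set optimised it on its own). For the way back it gives a reverse barrier of 55.9 kcal/mol in electronic energy at B3LYP-D3/TZVP in the gas phase (above the product as the data set optimised it on its own).

In short: a barrier of 44.0 kcal/mol in electronic energy at B3LYP-D3/TZVP in the gas phase (above the separate reactants, each as the data set optimised it on its own); O2-C1 further along than C5-C7 at the transition state.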